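Picture yourself handed the structure `O=CC(O)C(=O)O` and nothing else. The forecaster thought at once of a closed cycle of four atoms. Look at the labelled drawing, `O=[CH:6][CH:3](O)[C:8](=O)[OH:7]`. C3 is the central carbon; it carries a hydroxyl group, the aldehyde carbon C6 and the acid carbon C8. O7 is the hydroxyl oxygen of the acid group. What has to happen? C3-C6 breaks, C8-O7 breaks, and C6-O7 forms. The fragments that leave are `O=[C:8]=[CH:3]O` and `O=[CH:6][OH:7]`. The reacting atoms C3, C6, O7 and C8 make a ring of four atoms at the transition state.

How did the forecaster get from there to a barrier? The forecaster reasoned that a four-center exchange of this kind would be disfavoured by orbital symmetry and should therefore cost a great deal of energy. It reasoned that O7 would be moving toward a carbonyl carbon, and that this addition-like character should take something off the cost. The forecaster thought that the hydroxyl group on C3 would help the developing ketene fragment. It held that the carbon-oxygen bond of the acid would still be hard to break. On balance the forecaster expected a barrier of the kind it associated with partly polar four-center fragmentations.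

And the geometry? The forecaster expected the breaking carbon-carbon bond to be strongly stretched beyond its resting length. It reasoned that the acid carbon-oxygen bond would start out shorter, and that it should therefore be stretched by a smaller absolute amount. The forecaster pictured the two breaking bonds and the forming bond at about the midpoint of their changes, so it expected a central transition state.

Now to the calculation, geometry before energy. Where do the two breaking bonds start? The reactant minimum shows a C3-C6 distance of 1.53 Å at the reactant end of the path and a C8-O7 distance of 1.35 Å. At the saddle point the calculation gives lengths of 1.49 Å for C6-O7 and 1.67 Å for C3-C6 and 2.21 Å for C8-O7 at the transition state. The stationary point has a single imaginary frequency of 317i cm-1. Which bond moves in that mode? In the calculation, of the stretching of the three forming and breaking bonds in the imaginary mode, C8-O7 makes up 79%.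

How far has each bond come? A word on definitions: the charges are IAO charges and the bond orders are of Wiberg's kind, in the IAO basis, at B3LYP-D3(BJ)/def2-SVP. According to the calculation, C8-O7 has made 87% of its change in bond order at the transition state, and C6-O7 has made 67% of its change in bond order. For the carbon-carbon bond the calculation finds that C3-C6 has made 21% of its change in bond order. Taken bond by bond, C8-O7 and C6-O7 lie beyond the midpoint that the forecaster pictured, and C3-C6 falls short of it. Set side by side, the bond order of C3-C6 at the transition state, 0.75, is larger than that of C8-O7, 0.15. As for the sequence, along the path C3-C6 lags behind C8-O7, and along the path C3-C6 lags behind C6-O7. Averaged over the ring, the calculation finds that the three forming and breaking bonds have made 58% of their change in bond order on average at the transition state. You may also ask how the path is divided: along the path the bonds change in one stage.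

Now you need the energy, and with it a convention: barriers are counted from the minimum at the reactant end of the path; unless something else is named they are given in electronic energy, in the gas phase, at ωB97M-V/def2-TZVP//B3LYP-D3(BJ)/def2-SVP. How high is the climb? The calculation gives a barrier of 60.3 kcal/mol in electronic energy above the minimum at the reactant end of the path at ωB97M-V/def2-TZVP//B3LYP-D3(BJ)/def2-SVP in the gas phase. Does the figure depend on the functional? In the calculation, the same saddle point gives a barrier in electronic energy above the minimum at the reactant end of the path in the gas phase of 61.3 kcal/mol at B3LYP-D3(BJ)/def2-SVP, 61.5 kcal/mol at M06-2X/def2-TZVP and 60.3 kcal/mol at ωB97M-V/def2-TZVP. For the step as a whole the calculation gives a reaction energy of 28.1 kcal/mol in electronic energy between the minima at the two ends of the path at ωB97M-V/def2-TZVP//B3LYP-D3(BJ)/def2-SVP in the gas phase.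

That leaves the guesses, one at a time. On the energy: the blind forecast of 58.0 kcal/mol for the barrier in electronic energy above the minimum at the reactant end of the path at ωB97M-V/def2-TZVP//B3LYP-D3(BJ)/def2-SVP in the gas phase came out 2.3 kcal/mol too low. On the carbon-carbon bond: the blind forecast of 2.05 Å for C3-C6 at the transition state came out 0.38 Å too long. On the carbon-oxygen bond of the acid: the forecast of 1.85 Å for C8-O7 came out 0.36 Å too short. On the place of the saddle point along the path: the blind forecast that the transition state would be central holds: the transition state is central.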